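`NC(=O)[CH2:2]/[CH:8]=[CH:10]\[CH:4]=[CH:1]/[CH:3]=[CH2:5]>>NC(=O)/[CH:2]=[CH:8]/[CH:10]=[CH:4]\[CH:1]=[CH:3]/[CH3:5]`

`c1coc([CH2:2]/[CH:8]=[CH:10]\[CH:4]=[CH:1]/[CH:3]=[CH2:5])n1>>c1coc(/[CH:2]=[CH:8]/[CH:10]=[CH:4]\[CH:1]=[CH:3]/[CH3:5])n1`

One class holds both reactions shown: taken from left to right as drawn, either one is a [1,7]-sigmatropic hydrogen shift.

The carbamoyl member and the oxazol-2-yl member are built on the same open chain of seven carbons, which reads C2, C8, C10, C4, C1, C3, C5, and the bond changes along that chain are the same in each. On the left-hand side of either reaction, C2 is a saturated carbon carrying H2, and C5 is a methylene end. The double bonds there are C8-C10, C4-C1 and C3-C5. On the right-hand side, C5 is a methyl end. The right-hand side has the new bond H2-C5, and the bond H2-C2 is lost. C2-C8, C10-C4 and C1-C3 each rise to a double bond, while C8-C10, C4-C1 and C3-C5 each drop to a single bond. One group is changed from one member to the other: a carbamoyl group in the first, an oxazol-2-yl group in the second. It stands on C2 on both sides, directly on an atom whose bonds change: on the left-hand side beside H2, on the right-hand side on one carbon of the double bond C2-C8.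

A reaction energy is, for both members, the difference between the reactant and the product, each at its lowest located minimum, left-hand side subtracted from right-hand side; the four reaction energies are electronic energies, computed at B3LYP-D3(BJ)/def2-SVP; the same structures, those optimised in the gas phase, are used in both media; two reaction energies within 1.0 kcal/mol of each other are too close to call; otherwise the more negative one is named as the lower.

The reaction energies in the gas phase are -5.1 kcal/mol (the carbamoyl member) and -9.0 kcal/mol (the oxazol-2-yl member): a difference of 3.9 kcal/mol, and the oxazol-2-yl member lies lower.

The carbamoyl member has a reaction energy of -6.1 kcal/mol in a conductor-like polarizable continuum model of acetonitrile, the oxazol-2-yl member one of -9.1 kcal/mol; the two differ by 3.0 kcal/mol, with the oxazol-2-yl member the lower.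

On paper, the oxazol-2-yl member's reaction forwards and the carbamoyl member's backwards add up to an exchange, whose energy is the oxazol-2-yl member's reaction energy less the carbamoyl member's.

On going from the gas phase to the conductor-like model of acetonitrile the reaction energy of the carbamoyl member shifts by -1.0 kcal/mol, the one of the oxazol-2-yl member by -0.1 kcal/mol; that takes the difference from -3.9 kcal/mol to -3.0 kcal/mol: a change of 0.9 kcal/mol.

Within the class (140 counted pairs from 63 reactions), one reaction energy shifts by 0.2 kcal/mol and a pair's difference by 0.2 kcal/mol (median sizes); in eight pairs out of ten the difference changes by 0.6 kcal/mol at most; a lower member is named in the gas phase in 90 pairs; in the conductor-like model of acetonitrile that member stays lower in 87, gives way in none, and the call is too close in 3; this pair is part of that count.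

Looking ahead to the next pair of this class, no correction is applied: the difference in the gas phase is taken over in the conductor-like model of acetonitrile, and eight times out of ten that misses by 0.6 kcal/mol or less; of the 90 ranked pairs the ranking survives in 87; for a single reaction energy the median shift, 0.2 kcal/mol, is not above the 0.2 kcal/mol by which a difference changes; the counts compare one setting with the other and give no verdict on the continuum model.

For this pair the rule is off by 0.9 kcal/mol, a miss outside the 0.6 kcal/mol that covers eight pairs in ten; and the oxazol-2-yl member keeps the lower reaction energy from the gas phase to the conductor-like model of acetonitrile.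

How often such an estimate holds was counted on some computed cases of the class; for further cases it may hold less often.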